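`CCC[S@:7](=[O:2])[S:4][CH2:3]c1ccccc1`

The bonds that have to be made and broken are H3-O2, which forms, and H3-C3 and S4-S7, which break, in the reaction `CCC[S@:7](=[O:2])[S:4][CH2:3]c1ccccc1>>CCC[S:7][OH:2].c1ccc([CH:3]=[S:4])cc1`. The step drawn here, read from left to right, is a syn elimination of a thiosulfinate over five centres, giving a thiocarbonyl compound and a sulfenic acid.

Now the structures, atom by atom. In the reactant, S7 carries the propyl chain, a double bond to O2 and a single bond to S4. S4 is joined on its other side to C3, and C3 bears the phenyl ring, H3 and a second hydrogen. On the right of the arrow, O2 holds the former H3 and is still bonded to S7, which keeps the propyl chain: this is the sulfenic acid `CCC[S:7][OH:2]`. S4 is still bonded to C3, which keeps the phenyl ring and its other hydrogen: this is the thiocarbonyl compound `[S:4]=[CH:3]c1ccccc1`. So H3 has to pass from C3 to O2, and the molecule parts between S4 and S7. In the drawing, C3-S4 rises to a double bond and S7-O2 drops to a single bond. The reacting atoms O2, S7, S4, C3 and H3 form a ring of five atoms at the transition state.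

Here the level is B3LYP-D3(BJ)/def2-SVP in the gas phase, energies are told in electronic energy and a barrier is measured from the minimum at the reactant end of the path, save where something else is named. The bond orders are of Wiberg's kind, in the IAO basis. On the path from the reactant end, the atoms to watch are H3, C3 and O2, and the bond to watch beside them is S4-S7. 1% of the way along the stretch of the path in which the bonds change, the electronic energy at B3LYP-D3(BJ)/def2-SVP in the gas phase lies 3.7 kcal/mol above the minimum at the reactant end of the path; H3-O2 measures 1.98 Å (bond order 0.05), H3-C3 measures 1.11 Å (0.88), S4-S7 measures 2.29 Å (0.70).

Where does the transition state lie? The transition state comes at 50% of the stretch of the path in which the bonds change.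

How far have the three forming and breaking bonds come there, counted in bond order? At the transition state the three forming and breaking bonds stand, on average, at 52% of their change in bond order; under 40% counts as early and over 60% as late, so it is central; the per cent of the stretch measures something else, the place on the way.

How high does the energy stand at the transition state? Computed, the climb comes to a barrier of 15.4 kcal/mol above the minimum at the reactant end of the path, in electronic energy at B3LYP-D3(BJ)/def2-SVP in the gas phase. Beside it the calculation places a barrier of 26.3 kcal/mol above the minimum at the reactant end of the path, in electronic energy at ωB97M-V/def2-TZVP//B3LYP-D3(BJ)/def2-SVP in the gas phase.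

The path runs in one stage. Two of the bonds share H3: H3-C3 breaks and H3-O2 forms. Do they change together, or one after the other? Along the path H3-C3 and H3-O2 change together.

And at the transition state itself, which of these two stands further along? At the transition state, H3-C3 and H3-O2 are about equally far along.

By which point of the stretch has S4-S7 gone through the middle of its change? S4-S7 has made half of its change by 52% of the stretch of the path in which the bonds change.

Then the same three bonds are the ones to read again: H3-O2, H3-C3 and S4-S7. 98% of the way along the stretch of the path in which the bonds change, the electronic energy at B3LYP-D3(BJ)/def2-SVP in the gas phase lies 6.4 kcal/mol above the minimum at the reactant end of the path; H3-O2 measures 0.99 Å (bond order 0.79), H3-C3 measures 1.95 Å (0.07), S4-S7 measures 2.84 Å (0.17). For the whole step, the calculation arrives at a 5.4 kcal/mol reaction energy between the minima at the two ends of the path, in electronic energy at B3LYP-D3(BJ)/def2-SVP in the gas phase. The def2-SVP basis is too small for the bonds of oxidised sulfur. B3LYP-D3(BJ)/def2-SVP puts this step's reaction energy too low: on the same geometries ωB97M-V/def2-TZVP gives +16.3 kcal/mol.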